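I start with the drawing. The diazo partner `CC[C:4](C)=[N+:5]=[N-:2]` carries a methyl and an ethyl group on C4. The alkyne `CCOC[C:1]#[CH:9]` has a bare terminal carbon, C9, with its hydrogen. C1 bears a methylene, and that methylene carries the ethoxy group. In `FC[C:1]#[CH:9]` the same methylene on C1 carries a fluorine. The swap sits on the atom next to C1, a reacting atom. The methylene itself forms no new bond.

The ethoxy member as drawn is `CC[C:4](C)=[N+:5]=[N-:2].CCOC[C:1]#[CH:9]>>CCOC[C:1]1=[CH:9][C@@:4](C)(CC)[N:5]=[N:2]1`. The fluoro member is `CC[C:4](C)=[N+:5]=[N-:2].FC[C:1]#[CH:9]>>CC[C@:4]1(C)[N:5]=[N:2][C:1](CF)=[CH:9]1`. I read off the new bonds: C4-C9 forms and N2-C1 forms. C4-N5 drops to a single bond, and C1-C9 drops from a triple to a double bond. The new ring holds C1, C9, C4, N5 and N2, five atoms.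

What does the swap do to the barrier? The forecaster pictured the diazo partner as electron-rich. It reasoned that density pulled out of the alkyne would bring the barrier down. It reasoned that fluorine would pull harder than the ethoxy group through the methylene. The forecaster expected the larger ethoxymethyl arm to work against the ethoxy member as well. The forecaster expected the fluoro member to have the lower barrier, and it guessed the size of the gap.

Unless something else is named, an energy here is an electronic energy at ωB97M-V/def2-TZVP on geometries from B3LYP-D3(BJ)/def2-SVP in the gas phase and a barrier is counted from the separated molecules. On the order of the two barriers: the blind forecast that the fluoro member would have the lower barrier holds: the barrier in electronic energy above the separated molecules at ωB97M-V/def2-TZVP//B3LYP-D3(BJ)/def2-SVP in the gas phase for the fluoro member, 7.7 kcal/mol, is lower than that for the ethoxy member, 10.5 kcal/mol. The blind forecast of 1.5 kcal/mol for the gap by which the fluoro member would lie below the other, both barriers taken in electronic energy above the separated molecules at ωB97M-V/def2-TZVP//B3LYP-D3(BJ)/def2-SVP in the gas phase, came out 1.3 kcal/mol too small, which counts as a hit. Between the two members, the barrier in electronic energy above the separated molecules at ωB97M-V/def2-TZVP//B3LYP-D3(BJ)/def2-SVP in the gas phase of the ethoxy member lies 2.8 kcal/mol above that of the fluoro member.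

I turn to the saddle points now. The charges are IAO charges and the bond orders are of Wiberg's kind, in the IAO basis, at B3LYP-D3(BJ)/def2-SVP. The transition state is early in both members. My next questions are how far C4-C9 and N2-C1 have come in each member, and what charge sits on the reacting atoms. The two members are about the same in the mean share of their change in bond order that the two forming bonds have made, the charge on C4, the charge on N2, the charge on C9, the charge on C1 and the synchronicity, all at the transition state.

Where does each step end? The reaction energy in electronic energy between the separate, relaxed molecules of the two sides at ωB97M-V/def2-TZVP//B3LYP-D3(BJ)/def2-SVP in the gas phase for the fluoro member, -62.6 kcal/mol, is lower than that for the ethoxy member, -60.9 kcal/mol.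

I take one more look at the two barriers: the barrier in electronic energy above the separated molecules at B3LYP-D3(BJ)/def2-SVP in the gas phase for the fluoro member, 4.7 kcal/mol, is lower than that for the ethoxy member, 7.2 kcal/mol.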